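A: Take the reactant as drawn, `CC1(C)C(=O)[NH:2][CH2:3]1`. It has a ring of four atoms: the nitrogen N2, the methylene carbon C3 next to it, a carbon bearing two methyl groups, and a carbonyl carbon bonded back to N2. H3a and H3b both sit on C3.

B: And the second numbering?

A: It is the same molecule, `CC1([CH3:1])C[NH:2][C:4]1=O`. Here C1 is one of the two methyl carbons, H1 is one of its hydrogens, and C4 is the carbonyl carbon. The two numberings agree on N2 and on no other atom.

B: Which bonds does each channel touch?

A: Channel 1 is `CC1(C)C(=O)[NH:2][CH2:3]1>>CC1(C)C(=O)[NH+:2]=[C-:3]1.[H][H]`. C3-H3a and C3-H3b break, and H3a-H3b forms. C3-N2 rises to a double bond as drawn. The product side is `CC1(C)[C-:3]=[NH+:2]C1=O` with `[H][H]`, in one optimised structure, with a formal positive charge on N2 and a formal negative charge on C3. The ring keeps its four atoms.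

B: The second channel rebuilds the ring, then?

A: Yes. Channel 2 is `CC1([CH3:1])C[NH:2][C:4]1=O>>C[C@@]1(C[NH2:2])[C:4](=O)[CH2:1]1`. C1-H1 and N2-C4 break, while N2-H1 and C1-C4 form, so two bonds form and two break. The product is `C[C@]1(C[NH2:2])[CH2:1][C:4]1=O`. Its ring has three carbons: C1, C4, which keeps its oxygen, and the carbon bearing the remaining methyl group. N2 now sits in an aminomethyl group on that carbon.

B: What would one expect from the drawings alone?

A: The forecaster reasoned that loss of two hydrogens from C3 would be costly. It reasoned that the nitrogen neighbour would help considerably and that the ring skeleton would be spared. The forecaster argued that channel 2 would demand four bond changes in one compact arrangement. It thought that the methyl carbon-hydrogen bond would be unactivated and that the amide bond would be strong. It expected the product of channel 2 to lose the amide stabilisation. The forecaster expected that channel 1 would have the lower barrier, and it expected a definite gap in that direction. What follows is electronic energy at ωB97X-D3/def2-TZVP in the gas phase wherever nothing else is named, with each barrier counted from the reactant as the data set optimised it. The energies at ωB97X-D3/def2-TZVP are those of the data set of Grambow, Pattanaik and Green; the set checked for each saddle point that the motion of the imaginary mode fits the bonds that change and reports no path followed down from any of them; bond orders, charges and any energy named at B3LYP-D3(BJ)/def2-SVP are ours, on the data set's geometries. On the two barriers: the blind forecast that channel 1 would have the lower barrier does not hold: the barrier in electronic energy at ωB97X-D3/def2-TZVP in the gas phase (above the reactant as the data set optimised it) on channel 2, 90.4 kcal/mol, is lower than that on channel 1, 95.4 kcal/mol. The blind forecast of 15.0 kcal/mol for the gap by which channel 1 would lie below the other, both barriers taken in electronic energy at ωB97X-D3/def2-TZVP in the gas phase (above the reactant as the data set optimised it), came out 20.0 kcal/mol too large.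

B: What can be said of the outcome?

A: The barrier in electronic energy at ωB97X-D3/def2-TZVP in the gas phase (above the reactant as the data set optimised it) of channel 2 lies 5.0 kcal/mol below that of channel 1. No winner is named among these channels: the data set holds further channels from this reactant that are not told here.

B: And the two product sides?

A: The reaction energy in electronic energy at ωB97X-D3/def2-TZVP in the gas phase (between the two sides as the data set optimised them) on channel 1, 75.5 kcal/mol, is higher than that on channel 2, 37.4 kcal/mol.

B: Now the saddle points. How far has each bond come?

A: Bond orders are Wiberg bond orders in the IAO basis and charges are IAO charges, at B3LYP-D3(BJ)/def2-SVP on the data set's geometries. In channel 1, C3, H3a and H3b form a ring of three atoms at the saddle point, and C3-N2 lies outside it. There, C3-H3a has made 44% of its change in bond order at the transition state of channel 1, C3-H3b has made 49% of its change in bond order, and H3a-H3b has made 42% of its change in bond order. At the transition state of channel 1, C3-H3a and H3a-H3b are about equally far along.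

B: And channel 2?

A: There C1, H1, N2 and C4 form a ring of four atoms. On the two bonds to H1: C1-H1 has made 82% of its change in bond order at the transition state of channel 2, and N2-H1 has made 74% of its change in bond order. On the two bonds of the skeleton: N2-C4 has made 40% of its change in bond order, and C1-C4 has made 16% of its change in bond order.

B: How do the bonds of that ring rank against N2-C4?

A: At the transition state of channel 2, C1-H1 is further along than N2-C4. Likewise, N2-H1 is further along than N2-C4 at the transition state of channel 2. As for the new carbon-carbon bond, at the transition state of channel 2, N2-C4 is further along than C1-C4.

B: Where does each saddle point stand between its two sides?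

A: The transition state is central in both channels.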